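`[CH:2]#[N+:4][CH2-:7].COC(=O)[CH:5]=[CH2:6]>>COC(=O)[C@H:5]1[CH2:7][N:4]=[CH:2][CH2:6]1`

`CC[C:2]#[N+:4][CH2-:7].COC(=O)[CH:5]=[CH2:6]>>CC[C:2]1=[N:4][CH2:7][C@@H:5](C(=O)OC)[CH2:6]1`

Taken from left to right as drawn, each of the two reactions is a 1,3-dipolar cycloaddition of a nitrile ylide to an alkene.

The single change between the two structures stands on C2: the hydrogen member carries a hydrogen atom there, the ethyl member an ethyl group. C2 is one of the atoms whose bonds change, and the changed group sits directly on that atom on the left-hand side and on the right-hand side alike. On the left of each reaction stand two molecules. One is the nitrile ylide, a chain of C2, N4 and C7 with a triple bond from C2 to N4, a positive formal charge on N4 and a negative one on the methylene end C7. The other is the alkene, with a double bond between C5 and C6 and a methyl ester group on C5. On the right stands one molecule, a five-membered ring of four carbon atoms and one nitrogen atom, free of formal charges. Two bonds are new on this side: C2-C6 forms and C7-C5 forms. No bond breaks outright. C6-C5 drops to a single bond, and the carbon-nitrogen triple bond of the ylide is a double bond in the ring.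

Lower means more negative or less positive, and a lower member is named only where the two differ by more than 1.0 kcal/mol; what is compared throughout is the reaction energy at B3LYP-D3(BJ)/def2-SVP in the gas phase; one definition serves both members: right-hand side less left-hand side, taken between the separate, relaxed molecules of the two sides; neither kind of energy has structures of its own: structures and harmonic frequencies are those of B3LYP-D3(BJ)/def2-SVP; in the free energies the temperature is 298.15 K and each molecule is an ideal gas at 1 atm; a product that is one molecule has less free motion than the two reactants had, and only the free energy counts that loss of entropy. The hydrogen member's reaction energy in electronic energy amounts to -70.2 kcal/mol, the ethyl member's to -72.1 kcal/mol, so that the ethyl member lies 1.9 kcal/mol lower. For the reaction energy in free energy the calculation returns -52.0 kcal/mol for the hydrogen member and -53.6 kcal/mol for the ethyl member: the ethyl member is lower in reaction energy by 1.6 kcal/mol. Run the ethyl member's reaction forwards and the hydrogen member's backwards, on paper: the energy of that exchange is the ethyl member's reaction energy less the hydrogen member's. On going from electronic energy to free energy the reaction energy of the hydrogen member shifts by +18.2 kcal/mol, the one of the ethyl member by +18.5 kcal/mol; the difference between the two changes by 0.3 kcal/mol, from -1.9 kcal/mol to -1.6 kcal/mol. For 328 counted pairs from 315 reactions of the class, a pair's difference changes by a median of 0.5 kcal/mol, against 19.5 kcal/mol for a reaction energy alone, both as sizes; in eight pairs out of ten the change is 0.9 kcal/mol or less; 225 pairs can be ranked in electronic energy, and in free energy the ranking is unchanged in 198, reversed in none and lost, as too close, in 27; this pair was itself counted for the class. For one more pair from the class, the difference in free energy can be put equal to the one in electronic energy, a rule that is off by 0.9 kcal/mol or less eight times out of ten; of the 225 ranked pairs the ranking survives in 198; for a single reaction energy the median shift is 19.5 kcal/mol: at least twice a difference's 0.5 kcal/mol; the counts compare one setting with the other and give no verdict on the harmonic treatment. This pair: a change of 0.3 kcal/mol in the difference, within the 0.9 kcal/mol that covers eight pairs in ten; the ranking is the same both times: the ethyl member lies lower in electronic energy and in free energy.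

How often such an estimate holds was counted on some computed cases of the class; for further cases it may hold less often.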